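`CC(C)[C:4]#[N+:8][O-:2].C[C:9](C(F)(F)F)=[CH2:5]>>CC(C)[C:4]1=[N:8][O:2][C@:9](C)(C(F)(F)F)[CH2:5]1`

`CC(C)[C:4]#[N+:8][O-:2].C[C:9](F)=[CH2:5]>>CC(C)[C:4]1=[N:8][O:2][C@@:9](C)(F)[CH2:5]1`

The two reactions drawn here belong to one class: read from left to right, each is a 1,3-dipolar cycloaddition of a nitrile oxide to an alkene.

Same in both reactions: the nitrile oxide `CC(C)[C:4]#[N+:8][O-:2]`. Its carbon C4 carries an isopropyl group and is bonded to N8, which is bonded to O2; N8 has the formal plus charge and O2 the formal minus. Also shared is the alkene core: a methylene end C5 double-bonded to C9, with a methyl group on C9.

Two bonds form, C4-C5 and O2-C9. The carbon end of the nitrile oxide joins the methylene end, and its oxygen end joins C9. C5-C9 drops to a single bond. C4-N8 is drawn triple in the nitrile oxide and double in the product. No bond is drawn as breaking outright.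

One group differs, and it sits on C9: a trifluoromethyl group in the trifluoromethyl member, a single fluorine in the fluoro member. So in both members the changed group stands directly on a reacting atom, the carbon that ends up bonded to O2.

Each product is a five-membered ring of C4, N8, O2, C9 and C5. The isopropyl group stays on C4, C5 is a ring methylene, and C9 bears the methyl group and the changed group. The trifluoromethyl member gives `CC(C)C1=NO[C@](C)(C(F)(F)F)C1`, the fluoro member `CC(C)C1=NO[C@@](C)(F)C1`.

The geometries come from the gas phase for both media; which barrier is the lower is said only for gaps over 1.0 kcal/mol; the barriers are given in electronic energy, all of them at B3LYP-D3(BJ)/def2-SVP; the two barriers have the same kind of zero: the separated molecules.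

For the trifluoromethyl member the barrier in the gas phase is 7.4 kcal/mol, for the fluoro member it is 9.8 kcal/mol, a gap of 2.4 kcal/mol with the trifluoromethyl member as the lower.

In a conductor-like polarizable continuum model of acetonitrile, the trifluoromethyl member has a barrier of 8.3 kcal/mol and the fluoro member one of 10.9 kcal/mol; the gap is 2.6 kcal/mol, and the lower barrier is the trifluoromethyl member's.

Going from the gas phase to the conductor-like model of acetonitrile, the barrier of the trifluoromethyl member moves by +0.9 kcal/mol, that of the fluoro member by +1.1 kcal/mol; with its sign, as the fluoro member's barrier less the trifluoromethyl member's, the gap reads +2.4 kcal/mol and then +2.6 kcal/mol: a move of 0.2 kcal/mol.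

Across 781 counted pairs of 884 reactions in this class, barriers move by 1.6 kcal/mol in the median, gaps by 0.3 kcal/mol, each taken without its sign; in eight of ten pairs the gap moves by 0.7 kcal/mol at most; among the 445 pairs with a called gap in the gas phase the order is the same in the conductor-like model of acetonitrile for 388, the other way round for 1 and too close to call for 56; the count takes in this pair too.

When a further pair of the class is taken up, carry the gap over from the gas phase to the conductor-like model of acetonitrile unchanged and allow 0.7 kcal/mol, which covers eight cases of ten; the barriers themselves move at least twice as far: 1.6 kcal/mol in the median against 0.3 kcal/mol; these numbers are on the change of medium alone, not on how true the continuum model is.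

The gap of this pair moves by 0.2 kcal/mol, which lies within the 0.7 kcal/mol that covers eight cases of ten; the order of the two holds, with the trifluoromethyl member the lower in the gas phase as in the conductor-like model of acetonitrile.

How often such an estimate holds was counted on some computed cases of the class; for further cases it may hold less often.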